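Look at the two molecules before you think of any energy. The first is `CC(=O)[C:7](C)=[N+:5]=[N-:6]`: its carbon C7 carries a methyl group and an acetyl group and is joined to N5, which in turn is joined to the terminal N6. The second is `[CH:4]#[C:2]C#N`: C2 bears the cyano group, and C4 bears only a hydrogen. What has to happen? C7-C2 forms and N6-C4 forms, and the product `CC(=O)[C@@:7]1(C)[N:5]=[N:6][CH:4]=[C:2]1C#N` has a ring of five atoms in which C7 keeps both of its groups. The whole change reads `CC(=O)[C:7](C)=[N+:5]=[N-:6].N#C[C:2]#[CH:4]>>CC(=O)[C@@:7]1(C)[N:5]=[N:6][CH:4]=[C:2]1C#N`.

What would you say about the climb from the drawings alone? The forecaster reasoned that the acetyl group on C7 would pull electron density from that carbon and slow the step. It thought that the cyano group would make the alkyne electron-poor and that this would help. It expected the hydrogen on C4 to stand in nobody's way. For the reaction energy the forecaster argued that two sigma bonds would replace two pi bonds, and it expected the loss of the carbonyl conjugation to take something back.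

Now you need a convention: unless something else is named, an energy here is an electronic energy at ωB97M-V/def2-TZVP on geometries from B3LYP-D3(BJ)/def2-SVP in the gas phase, and a barrier is counted from the separated molecules. For this saddle point the calculation finds a 14.5 kcal/mol barrier in electronic energy above the separated molecules at ωB97M-V/def2-TZVP//B3LYP-D3(BJ)/def2-SVP in the gas phase. Concerning the height: the blind forecast of 16.0 kcal/mol for the barrier in electronic energy above the separated molecules at ωB97M-V/def2-TZVP//B3LYP-D3(BJ)/def2-SVP in the gas phase lies 1.5 kcal/mol over the calculated value and counts as a hit. The product side lies at a reaction energy of -49.8 kcal/mol in electronic energy between the separate, relaxed molecules of the two sides at ωB97M-V/def2-TZVP//B3LYP-D3(BJ)/def2-SVP in the gas phase. The blind forecast of -42.0 kcal/mol for the reaction energy in electronic energy between the separate, relaxed molecules of the two sides at ωB97M-V/def2-TZVP//B3LYP-D3(BJ)/def2-SVP in the gas phase lies 7.8 kcal/mol over the calculated value.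

Is that the only barrier you may quote? Walk through the kinds of energy. With the vibrations at rest included you have a 15.5 kcal/mol barrier in electronic energy with zero-point energy above the separated molecules at ωB97M-V/def2-TZVP//B3LYP-D3(BJ)/def2-SVP in the gas phase. Next comes a 14.6 kcal/mol barrier in enthalpy above the separated molecules at ωB97M-V/def2-TZVP//B3LYP-D3(BJ)/def2-SVP in the gas phase. The free energy of activation is the free energy of the transition state minus that of the chosen starting point, with thermal and entropic terms included at a stated standard state. Here it appears as a 27.5 kcal/mol barrier in free energy (harmonic, 1 atm) above the separated molecules at ωB97M-V/def2-TZVP//B3LYP-D3(BJ)/def2-SVP in the gas phase. What does another treatment of the soft vibrations give? You get a 27.5 kcal/mol barrier in free energy (low modes after Grimme, 1 atm) above the separated molecules at ωB97M-V/def2-TZVP//B3LYP-D3(BJ)/def2-SVP in the gas phase. Change the standard state and the same saddle point shows a 25.6 kcal/mol barrier in free energy (low modes after Grimme, 1 M) above the separated molecules at ωB97M-V/def2-TZVP//B3LYP-D3(BJ)/def2-SVP in the gas phase.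

And from where do you count? Move the starting point and you quote a 19.5 kcal/mol barrier in electronic energy above the complex of the two partners at ωB97M-V/def2-TZVP//B3LYP-D3(BJ)/def2-SVP in the gas phase, and in free energy a 21.2 kcal/mol barrier in free energy (low modes after Grimme, 1 atm) above the complex of the two partners at ωB97M-V/def2-TZVP//B3LYP-D3(BJ)/def2-SVP in the gas phase. At the level of the geometries, counted from the complex of the two partners the barrier in electronic energy at B3LYP-D3(BJ)/def2-SVP in the gas phase is 5.7 kcal/mol higher than counted from the separated molecules. One caution: in a basis of this size each partner borrows the other's basis functions once the two are close, which lowers the complex and the transition state by a few kcal/mol against the separated molecules (basis-set superposition).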